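How high is the barrier for this step at a cationic palladium centre? The drawing sets out the case: `[Pd+:3]<-1<-2(<-[CH:4](C#N)=[CH2:6]1)(<-[P:2](c1c([P:5]2(C)C)cccc1)(C)C)[c:1]1cccnc1/C=C/S(=O)(c1ccc(cc1)F)=O>>[Pd+:3]1<-2<-3(<-[P:2](C)(C)c4c(cccc4)[P:5]3(C)C)<-[c]3(/C=C/S(=O)(c4ccc(F)cc4)=O)nccc[c:1]32[CH2:6][C@H:4]1C#N`. The step is the shift of an aryl carbon from cationic palladium to a bound alkene. Pd3 holds a pyridine ring through C1 and an alkene side-on through C4 and C6, and C4 carries a nitrile group. In the pyridine ring, the carbon beside C1 is also bonded to the ring nitrogen and carries an alkenyl chain that ends in a sulfonyl group with a fluorophenyl ring. The ligands of Pd3 at the start include bis(dimethylphosphino)benzene. P2 and P5 are the atoms of that ligand bonded to the metal. In the drawing C1-C6 forms while Pd3-C6 breaks, Pd3-C1 loosens and C4-C6 drops from a double to a single bond. In the end drawing C6 is bonded to C1 and C4, and C4 keeps its nitrile group and its bond to Pd3. The coordinates and energies rest on OrbMol v2, a neural network potential.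

The drawing leaves questions open. Is a counterion part of the model? The system is a singly charged cation, treated without a counterion. Must the alkene turn before the step? The alkene starts in the plane of the other ligands, so no turn from an upright form is in the barrier. Which atoms stand across the metal from each other? At the start C1 stands across Pd3 from P2, at the end C4 from P5, and no rearranged form was examined.

The shape comes next, point by point. At the transition state C1-C6 measures 2.04 Å; it is 2.64 Å before the step and 1.52 Å after the step. C4-C6 passes from 1.36 Å through 1.43 Å at the saddle point to 1.54 Å. Before the step Pd3-C1 is 2.07 Å, at the saddle point 2.14 Å. Pd3-C6 is 2.33 Å before the step, 2.33 Å at the saddle and 2.78 Å after the step. Pd3-C4 runs from 2.14 Å in the transition state to 2.09 Å after the step. Pd3-P2 is 2.37 Å before the step, 2.29 Å at the saddle and 2.24 Å after the step, and Pd3-P5 is 2.27 Å before the step, 2.29 Å in the transition state and 2.35 Å after the step. Where does the ring that moved end up? The ring that moved stays on Pd3 at the end, side-on through C1 and its neighbour.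

OrbMol v2 imitates ωB97M-V/def2-TZVPD, and a small network taught at this level on similar steps corrected the electronic energies. The energies follow from here. The measure is gas-phase electronic energy, from the starting minimum. The path to the product passes through a saddle point 5.7 kcal/mol above the start. A single starting conformer underlies the barrier. The same profile gives a barrier of 27.4 kcal/mol for the way back. The step ends 21.7 kcal/mol below its start. The other steps of the cycle were not computed.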